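`CC(=O)OC[C:6](=[O:10])[CH:4]=[C:1]=[O:5].[CH:9]#[CH:8]>>CC(=O)OC[c:6]1[o:10][cH:9][cH:8][c:1](=[O:5])[cH:4]1`

`CC(C)O[C:6](=[O:10])[CH:4]=[C:1]=[O:5].[CH:9]#[CH:8]>>CC(C)O[c:6]1[o:10][cH:9][cH:8][c:1](=[O:5])[cH:4]1`

Each of the two reactions drawn here, read from left to right, is a [4+2] cycloaddition of an alpha-oxoketene with an alkyne to a 4H-pyran-4-one.

The acetoxymethyl member and the isopropoxy member share their reacting core. Each has a ketene unit, with C4 doubly bonded to C1 and C1 doubly bonded to O5, and C4 also carries a carbonyl group in which C6 is doubly bonded to O10. The partner in both is ethyne, with C9 triply bonded to C8. In both reactions two bonds form: O10-C9 and C1-C8. No bond breaks; each pair of atoms joined in the reactants stays joined in the product. The drawn bond orders change as well: O10-C6 drops to a single bond, C4-C1 drops to a single bond, C6-C4 rises to a double bond, and C9-C8, triple in ethyne, is double in the product. The one group that differs stands on C6. In the acetoxymethyl member it is a methylene carbon carrying an acetoxy group; in the isopropoxy member it is an oxygen carrying an isopropyl group. C6 forms no new bond itself; it is directly bonded to O10, which does. Each product is a six-membered ring with one ring oxygen. Its atoms run C6, O10, C9, C8, C1, C4, with O5 a carbonyl oxygen on C1 and the varied group on C6.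

The barriers are told in electronic energy, in the gas phase; the zero of both barriers is the separated molecules; no lower barrier is named where the two lie within 1.0 kcal/mol; no structure is optimised anew for either level: the geometries are those of B3LYP-D3(BJ)/def2-SVP.

At B3LYP/def2-SVP, the acetoxymethyl member has a barrier of 20.0 kcal/mol and the isopropoxy member one of 21.7 kcal/mol, a gap of 1.7 kcal/mol with the acetoxymethyl member as the lower.

The acetoxymethyl member comes to a barrier of 15.9 kcal/mol at B3LYP-D3(BJ)/def2-SVP, the isopropoxy member to one of 17.4 kcal/mol: the two lie 1.5 kcal/mol apart, and the acetoxymethyl member has the lower barrier.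

Between B3LYP/def2-SVP and B3LYP-D3(BJ)/def2-SVP the two barriers move by -4.1 kcal/mol (the acetoxymethyl member) and -4.3 kcal/mol (the isopropoxy member); taken as the isopropoxy member's barrier less the acetoxymethyl member's, the gap is +1.7 kcal/mol at B3LYP/def2-SVP and +1.5 kcal/mol at B3LYP-D3(BJ)/def2-SVP, a move of 0.2 kcal/mol.

With 299 pairs of 216 reactions of this class counted, the median size of a barrier's move is 5.7 kcal/mol, that of a gap's move 0.3 kcal/mol; 0.6 kcal/mol or less holds for eight of ten gaps; 177 of the pairs have a gap that is called at B3LYP/def2-SVP: at B3LYP-D3(BJ)/def2-SVP the order is kept in 172 of these, turned round in none and too close to call in 5; the count holds this pair too.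

Should a further pair of this class come up, what the gap is at B3LYP/def2-SVP serves as the estimate at B3LYP-D3(BJ)/def2-SVP, and 0.6 kcal/mol is what eight of ten keep within; the barriers themselves move at least twice as far: 5.7 kcal/mol in the median against 0.3 kcal/mol; how true either level is lies outside these numbers.

For this pair the gap's move is 0.2 kcal/mol: within the 0.6 kcal/mol of eight in ten; the order of the two holds, with the acetoxymethyl member the lower at B3LYP/def2-SVP as at B3LYP-D3(BJ)/def2-SVP.

How often such an estimate holds was counted on some computed cases of the class; for further cases it may hold less often.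

The barriers are better taken from ωB97M-V/def2-TZVP, which on the same geometries gives 22.5 kcal/mol for the acetoxymethyl member and 25.5 kcal/mol for the isopropoxy member.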